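`n1c(-n2cccn2)c([n:6]([c:4](-[c:3]2[c:2](cc(F)c[c:10]2[F:8])[F:5])[c:9]1[Cl:1])-[c:7]1ccc(cc1)Cl)=O`
`c1[c:12](ccc(c1)Cl)-[n:17]1[c:16](-[c:11]2[c:14](ccc([c:18]2F)OC)[F:13])[c:15](nc1Cl)Cl`

A six-membered ring with two nitrogens opposite each other carries a carbonyl oxygen and a pyrazole bonded through one of its nitrogens, and its C4 is joined by a single bond to C3 of a benzene ring with three fluorines: `n1c(-n2cccn2)c([n:6]([c:4](-[c:3]2[c:2](cc(F)c[c:10]2[F:8])[F:5])[c:9]1[Cl:1])-[c:7]1ccc(cc1)Cl)=O`, case A. A five-membered ring with two nitrogens and two chlorines is joined at C16 by a single bond to C11 of a benzene ring with two fluorines and a methoxy group: `c1[c:12](ccc(c1)Cl)-[n:17]1[c:16](-[c:11]2[c:14](ccc([c:18]2F)OC)[F:13])[c:15](nc1Cl)Cl`, case B. Each shows a turn about the bond between two aromatic rings, through the flat form. At the moving part, each axis is a single bond from a carbon of a benzene ring to a carbon of a nitrogen-bearing ring, and the difference there lies in that partner, six-membered in case A and five-membered in case B. OrbMol v2 (a neural network potential) produced the energies and coordinates. The groups that flank each axis come first in reading the drawings. Next to the axis of case A, N6 bears an aryl ring, C9 bears a chlorine, C2 bears a fluorine and C10 bears a fluorine. Around C11-C16 of case B, C18 bears a fluorine, C14 bears a fluorine, N17 bears an aryl ring and C15 bears a chlorine. Set side by side, the flanking groups are alike in kind, and the ring that carries them is what differs.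

On the aryl ring at N6, C7 is the carbon bonded to N6, and a chlorine sits opposite it. At the top of the barrier C9 of case A faces C2 and N6 faces C10. The twist about C4-C3 of case A goes from about 75° in the starting form to 3° at the top of the barrier and to about 75° in the final form. At the top of the barrier the torsion C9-C4-C3-C10 of case A comes to -175°. On the edge where C9 of case A faces C2, the closest contact at the top of the barrier is Cl1···F5 at 2.63 Å. Where N6 of case A passes C10, the nearest approach is C7···F8 at 2.54 Å. C4-C3 of case A reads 1.49 Å at the top of the barrier, against 1.48 Å in the starting form and 1.48 Å in the final form. In the starting form the angle C4-C3-C2 of case A is 122°, at the top of the barrier 125°, in the final form 122°.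

In case B, C12 is the carbon of the aryl ring bonded to N17, and that ring also carries a chlorine opposite its point of attachment. In the flat form of case B C14 lines up with N17, and C18 with C15. The twist about C11-C16 of case B goes from about 60° in the starting form to 6° at the top of the barrier and to about 65° in the final form. Where C14 of case B passes N17, F13···C12 closes to 2.46 Å at the top of the barrier. The bond N17-C12 joins the aryl ring to the five-membered ring and forms a second axis in this molecule. A turn about N17-C12 of case B comes with the motion.

The zero is the starting minimum, with gas-phase electronic energy. The computation yields a saddle point 32.3 kcal/mol above the start for case A and a barrier of 22.6 kcal/mol for case B. Each barrier comes from one starting conformer only. The end of case A lies at 0.1 kcal/mol against the start, which counts as level. The end minus the start of case B is 0.0 kcal/mol, too little to call one the lower. One transition state was located for each molecule, and others may exist. Along each route the start and end are drawn alike, and no bond forms or breaks. The potential aims to copy ωB97M-V in def2-TZVPD. The two axes can now be set beside each other, each with its own partner ring. Case A has the higher barrier, 9.7 kcal/mol above that of case B. The partner rings differ in size, and the groups away from the axis differ as well: a carbonyl and a pyrazole in case A, a methoxy group and a second ring chlorine in case B. These are different molecules, so a gap in barrier need not come from the axis alone.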